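`Cc1ccc(N=[C:6]=[N:1]C)cc1.C[C:9](=[O:3])[OH:2]>>Cc1ccc(/N=[C:6](/[NH:1]C)[O:3][C:9](C)=[O:2])cc1`

`C[N:1]=[C:6]=Nc1ccccc1F.C[C:9](=[O:3])[OH:2]>>C[NH:1]/[C:6](=N/c1ccccc1F)[O:3][C:9](C)=[O:2]`

Read from left to right, both reactions drawn here are of one class: each is an addition of a carboxylic acid to a carbodiimide over a ring of six, giving the O-acylisourea.

The acid and the reacting core stay the same in the 4-methylphenyl member and the 2-fluorophenyl member. The acid is acetic acid, `C[C:9](=[O:3])[OH:2]`, in which C9 carries a methyl group, the carbonyl oxygen O3 and the hydroxyl oxygen O2, and O2 carries H2. The other partner in each member is a carbodiimide: two nitrogens joined by double bonds to the central carbon C6. One of these nitrogens, N1, carries a methyl group; the other carries a benzene ring.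

The drawn changes are alike in both members. O2-H2 breaks and N1-H2 forms, while C6-O3 is a new bond. N1-C6 drops to a single bond, O3-C9 drops to a single bond, and C9-O2 rises to a double bond, so the two oxygens of the acid exchange roles.

The one group that is changed lies on the benzene ring. The 4-methylphenyl member has a methyl group on the ring carbon opposite the one bonded to nitrogen; the 2-fluorophenyl member has a fluorine on a ring carbon adjacent to that one. Neither substituent stands on a reacting atom or next to one: both are further off, beyond the ring-bearing nitrogen.

In each product, C6 is bonded to O3 and N1 and keeps its double bond to the ring-bearing nitrogen, and N1 carries its methyl group and the former H2.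

The zero of both barriers is the separated molecules; the barriers are given in electronic energy, in the gas phase; at 1.0 kcal/mol or less a gap counts as too close to call; the energies at both levels rest on the geometries optimised at B3LYP-D3(BJ)/def2-SVP.

For the 4-methylphenyl member the barrier at M06-2X/def2-TZVP is 10.0 kcal/mol, for the 2-fluorophenyl member it is 11.4 kcal/mol; the gap is 1.4 kcal/mol, and the lower barrier is the 4-methylphenyl member's.

At ωB97M-V/def2-TZVP the barrier is 8.7 kcal/mol for the 4-methylphenyl member and 10.2 kcal/mol for the 2-fluorophenyl member; between the two lies a gap of 1.5 kcal/mol, the 4-methylphenyl member being the lower.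

The 4-methylphenyl member's barrier moves by -1.3 kcal/mol from M06-2X/def2-TZVP to ωB97M-V/def2-TZVP, the 2-fluorophenyl member's by -1.2 kcal/mol; the 2-fluorophenyl member's barrier less the 4-methylphenyl member's makes a gap of +1.4 kcal/mol before the change and of +1.5 kcal/mol after, a move of 0.1 kcal/mol.

Across 37 counted pairs of 37 reactions in this class, the same change of level moves a barrier by 1.5 kcal/mol in the median and a pair's gap by 0.2 kcal/mol, sizes without sign; eight of ten gaps move by 0.3 kcal/mol or less; taken over the 19 pairs whose gap is called at M06-2X/def2-TZVP: the same order at ωB97M-V/def2-TZVP in 19, the other order in none, too close to call in none; this pair is one of those counted.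

Should a further pair of this class come up, the gap at ωB97M-V/def2-TZVP is usually found within 0.3 kcal/mol of the gap at M06-2X/def2-TZVP; the barriers themselves move at least twice as far: 1.5 kcal/mol in the median against 0.2 kcal/mol; what is counted is what the change of level does to a pair's gap, not the error of either level.

The gap of this pair moves by 0.1 kcal/mol, which lies within the 0.3 kcal/mol that covers eight cases of ten; the 4-methylphenyl member has the lower barrier at M06-2X/def2-TZVP and at ωB97M-V/def2-TZVP alike: the order holds.

How often such an estimate holds was counted on some computed cases of the class; for further cases it may hold less often.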